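What barrier, what lengths of the forming bonds and what position of the transition state belong to the step `C1CC1[N+:3](=[CH2:1])[O-:5].CN(C)C(=O)[C:2]#[CH:7]>>CN(C)C(=O)[C:2]1=[CH:7][CH2:1][N:3](C2CC2)[O:5]1`?

The forecaster thought that the cost of this step would lie in the pi bonding lost by both molecules and in the distortion needed to bring their reacting ends together. As drawn, from left to right, this step is a 1,3-dipolar cycloaddition of a nitrone to an alkyne. Partner A is `[CH2:1]=[N+:3]([O-:5])C1CC1`, which bears C1, N3 and O5, and partner B is `[CH:7]#[C:2]C(=O)N(C)C`, which bears C2 and C7.

The drawing can be read atom by atom. C1 is the methylene end of the nitrone, N3 carries the cyclopropyl group, and O5 carries the formal negative charge. C2 is the alkyne carbon that bears the dimethylamide group, and C7 is the terminal alkyne carbon with its hydrogen. Two bonds form, C1-C7 and O5-C2, so a ring of five atoms closes, and that ring holds C1, N3, O5, C2 and C7. C1-N3 drops to a single bond, and the triple bond between C2 and C7 remains as a double bond inside the ring.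

The forecaster reasoned that the amide carbonyl would pull electron density out of the triple bond and make C7 the more electrophilic end. The forecaster mistook C1 for the nucleophilic end, which in a nitrone is the oxygen, and so judged C1 to be the natural partner for C7. O5 would then close onto C2. On that premise, the strongest orbital match should lie between C1 and C7, so that bond should run ahead of the oxygen-carbon bond. The forecaster expected an asynchronous transition state with C1-C7 noticeably shorter than O5-C2. The cyclopropyl group on nitrogen was thought to raise the nucleophilicity of the nitrone somewhat and to help lower the barrier. The forecaster expected the addition to release energy, and it expected both new bonds to be still long at the transition state. The saddle point should therefore be early. The forecaster inferred a figure for the barrier from the amide group and the methylene end, and it guessed one length for each forming bond.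

Turning to the calculation, energies are given in enthalpy at ωB97M-V/def2-TZVP//B3LYP-D3(BJ)/def2-SVP in the gas phase and a barrier is counted from the complex of the two partners, unless something else is named. By bond order is meant the Wiberg bond order in the IAO basis, by charge the IAO charge, at B3LYP-D3(BJ)/def2-SVP. The saddle point carries a single imaginary frequency of 412i cm-1. The path runs in one stage.

How high is the climb to it? The calculation gives a barrier of 15.6 kcal/mol above the complex of the two partners, in enthalpy at ωB97M-V/def2-TZVP//B3LYP-D3(BJ)/def2-SVP in the gas phase. The blind forecast of 13.5 kcal/mol for the barrier in enthalpy above the complex of the two partners at ωB97M-V/def2-TZVP//B3LYP-D3(BJ)/def2-SVP in the gas phase came out 2.1 kcal/mol too low.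

Next come the frontier orbitals of the two molecules. Partner A has the HOMO of partner A at -6.1 eV at B3LYP-D3(BJ)/def2-SVP and the LUMO of partner A at -0.7 eV at B3LYP-D3(BJ)/def2-SVP. Partner B has the HOMO of partner B at -6.8 eV at B3LYP-D3(BJ)/def2-SVP and the LUMO of partner B at -0.9 eV at B3LYP-D3(BJ)/def2-SVP. Between the two pairs of orbitals, the gap from the HOMO of partner A to the LUMO of partner B at B3LYP-D3(BJ)/def2-SVP, 5.2 eV, is smaller than the gap from the HOMO of partner B to the LUMO of partner A at B3LYP-D3(BJ)/def2-SVP, 6.1 eV.

How much charge has crossed by the saddle point? Partner A has given up 0.08 e of charge at the transition state, and partner B has taken up 0.08 e of charge at the transition state. On the side of partner A, the path starts from C1 with a charge of -0.26 e at the reactant end of the path and O5 with a charge of -0.52 e. The same two atoms then show C1 with a charge of -0.18 e at the transition state and O5 with a charge of -0.44 e.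

How long are the forming bonds at that point? The optimised geometry has a C1-C7 distance of 2.05 Å, on the way to a C1-C7 distance of 1.50 Å at the product end of the path. The blind forecast of 2.18 Å for C1-C7 at the transition state came out 0.13 Å too long, which counts as a hit. For the oxygen-carbon bond the geometry has an O5-C2 distance of 2.30 Å, on the way to an O5-C2 distance of 1.38 Å at the product end of the path. The blind forecast of 2.40 Å for O5-C2 at the transition state came out 0.10 Å too long, which counts as a hit.

How far have the bonds come in electronic terms? The saddle point has C1-C7 with a bond order of 0.43 and O5-C2 with a bond order of 0.23. The bonds already present in the partners show C1-N3 with a bond order of 1.34, C7-C2 with a bond order of 2.44 and N3-O5 with a bond order of 1.28. In terms of progress, C1-C7 has made 41% of its change in bond order, and O5-C2 has made 22% of its change in bond order. The two forming bonds have made 32% of their change in bond order on average. Of the stretching of the two forming bonds in the imaginary mode, C1-C7 makes up 85%. The blind forecast that the transition state would be early holds: the saddle point is early.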